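I start with what is drawn. The reactant is `C=C(C)CCC`, with labels `C[C:5](=[CH2:9])[CH2:7][CH2:1][CH3:3]`. C5 is the centre of the alkene end. It carries a methyl group, a double bond to the methylene C9, and a single bond to the methylene C7. From C7 the chain runs on through C1 to C3, and C3 is a terminal methyl carbon. H3 is one of the hydrogens on C3.

Now the products. One is `[CH2:7]=[C:5](C)[CH3:9]`, the other is `[CH2:3]=[CH2:1]`. I compare them with the reactant, bond by bond. C9-H3 forms. C3-H3 breaks. C1-C7 breaks, and this is the cut that splits the chain into two molecules. C1-C3 rises to a double bond and becomes the two-carbon product. C5-C7 rises to a double bond. C9-C5 drops to a single bond. So the double bond at C5 changes sides, and C9 ends as a methyl group.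

I count the reacting atoms: C9, C5, C7, C1, C3, H3. That makes six, and they close a ring at the transition state, with H3 passing from C3 to C9.

What is open? Where on the path does the transition state lie? How far have the two bonds to H3 come there? Does the path have one stage or several? How high is the climb?

I need conventions for what comes next. For the bonds, bond orders are Wiberg bond orders in the IAO basis. For the energies, the level is B3LYP-D3(BJ)/def2-SVP in the gas phase and the energies are given in electronic energy, unless something else is named; a barrier is counted from the minimum at the reactant end of the path.

I walk the path from the reactant end. I stop at a point on the way up and look at three things: the gap between C9 and H3, the hold of C3 on H3, and the carbon-carbon link between C1 and C7. The calculation puts it like this: 23% into the stretch of the path in which the bonds change, the electronic energy at B3LYP-D3(BJ)/def2-SVP in the gas phase stands at 34.8 kcal/mol above the minimum at the reactant end of the path; C9-H3 is 1.77 Å long (bond order 0.09), C3-H3 is 1.12 Å long (0.85), C1-C7 is 1.91 Å long (0.84).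

Next I look for the top. According to the calculation, the transition state comes at 50% of the stretch of the path in which the bonds change. By the same calculation, judged by how far the bond changes have come, the transition state is central.

Now the hydrogen at the top. It sits between two carbons, and I ask how the two bonds to it compare. The calculation finds that C3-H3 and C9-H3 are about equally far along at the transition state.

Then the shape of the whole path. Is there a pause anywhere? The calculation finds that the path runs in one stage.

Now the height. For the climb the calculation gives a barrier of 55.4 kcal/mol in electronic energy above the minimum at the reactant end of the path at B3LYP-D3(BJ)/def2-SVP in the gas phase. On the same geometries, the second method gives a barrier of 61.1 kcal/mol in electronic energy above the minimum at the reactant end of the path at ωB97M-V/def2-TZVP//B3LYP-D3(BJ)/def2-SVP in the gas phase.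

I finish on the product side. Here I look at whether H3 has settled on C9, and at how wide the gaps from H3 to C3 and from C1 to C7 have become. At the end of my walk, 99% into the stretch of the path in which the bonds change, the electronic energy at B3LYP-D3(BJ)/def2-SVP in the gas phase stands at 37.0 kcal/mol above the minimum at the reactant end of the path; C9-H3 is 1.11 Å long (bond order 0.90), C3-H3 is 2.07 Å long (0.04), C1-C7 is 2.52 Å long (0.07).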